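On seeing `C([C@@H]([C@@](OC)([NH+:3]1CCCC1)[O-:1])NC(CCS)=O)(C)C.[nH:4]1[c:2](cccc1)=[O:10]>>[OH:1][C@@](OC)([C@@H](NC(=O)CCS)C(C)C)[N:3]1CCCC1.c1cc[c:2]([n:4]c1)[OH:10]`, the forecaster thought first of the separated charges, which would make the reactant a poor species. What does the drawing itself settle? O1 bears the negative charge and N3 the positive one. N3 holds H3, and N4 of the pyridone holds H4. On the other side O1 holds the former H4 and O10 holds the former H3. So two bonds form, O1-H4 and H3-O10, and two break, N3-H3 and N4-H4. What happens here is a proton relay through 2-pyridone which converts a zwitterionic tetrahedral adduct into the neutral form.

What the drawing leaves open is the energy of all this and the place of H4 at the saddle. The forecaster reasoned that neutralising a very basic alkoxide and a quite acidic ammonium should release a lot of energy. It reasoned that this should remain so even after paying for the tautomerisation of the pyridone. The forecaster pictured the reactants as tightly bound, with the N4-H4 bond stretched and the contact of O1 to H4 short. It concluded that little motion should be needed to reach the top of the barrier, and it judged the height from that.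

For H4 the forecaster argued that the alkoxide should pull this proton first. That event should be the most favourable one driven by charge. The forecaster reasoned that a strongly downhill step should have an early transition state, and that H4 should therefore stand slightly closer to N4 than a symmetric sharing would put it. It argued that the strong basicity of O1 should keep both contacts compressed.

Testing any of this takes a calculation. The source of the coordinates and energies is OrbMol v2, which is a neural network potential. Gas-phase electronic energy is meant, counted from the reactant-side minimum, unless noted; at the start of the path the molecules lie together as a single complex.

The energy balance comes first. The step carries a reaction energy that comes to -1.8 kcal/mol from start to end of the path, with the products together as one complex. At this level, and counted from complex to complex, the step releases less energy than the forecaster expected. And how high does the barrier lie? The computation gives a 3.9 kcal/mol barrier. The blind guess of 2.5 kcal/mol for the barrier lies 1.4 kcal/mol under the calculated value. The path started from a single initial conformer.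

What has to be known next is how much of each changing bond exists in the structure at the top. Wiberg bond orders were computed with GFN2-xTB. Take H3. Around this proton the optimised structures show N3-H3 at 1.05 Å in the path's first minimum and N3-H3 measuring 1.11 Å at the saddle. Its new partner O10 appears with an H3-O10 separation of 1.46 Å in the transition structure and H3-O10 measuring 1.01 Å at the product end. The bonding around H3 comes out as N3-H3 with a bond order of 0.68 at the saddle point and H3-O10 with a bond order of 0.21. The pyridone's own carbon-oxygen link appears as O10-C2 with a bond order of 1.39.

Now H4, the proton that remains to be placed. Its bonding comes out as N4-H4 with a bond order of 0.36 and O1-H4 with a bond order of 0.51. How far does it stand from the ring nitrogen? The optimised structures have N4-H4 of length 1.05 Å at the reactant end of the path and N4-H4 measuring 1.35 Å at the transition state. The forecast of 1.20 Å for N4-H4 is 0.15 Å shorter than the calculated value. And how far from the oxygen that receives it? The computation finds O1-H4 of length 0.99 Å in the path's last minimum and O1-H4 measuring 1.15 Å at the saddle. The forecast of 1.33 Å for O1-H4 is 0.18 Å longer than the calculated value. The potential mimics ωB97M-V/def2-TZVPD. One shift fitted to DFT on steps of this kind lowered the energy of the saddle point by three tenths of a kcal/mol.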